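Reading off `O=[C:5]=[CH:4]F.C1CC1[CH:2]=[O:6]>>O=[C:5]1[C@H:4](F)[C@@H:2](C2CC2)[O:6]1`: C4 bears fluorine and one hydrogen, and C2 bears a cyclopropyl group and one hydrogen. As drawn, from left to right, this step is a [2+2] cycloaddition of a ketene with a carbonyl compound to a beta-lactone. On the left, `O=[C:5]=[CH:4]F` is the ketene: C4 is double-bonded to C5, and C5 carries a further double bond to an unlabelled oxygen. Its partner `[O:6]=[CH:2]C1CC1` is an aldehyde, with C2 double-bonded to O6. On the right stands `O=[C:5]1[O:6][C@H:2](C2CC2)[C@H:4]1F`, a single molecule with a four-membered ring. The ring atoms run C5, C4, C2, O6, and C5 bears the unlabelled oxygen as its carbonyl oxygen. C4-C2 is a new bond, and C5-O6 is a new bond. C4-C5 drops to a single bond, and C2-O6 drops to a single bond. C4 and C2 are stereocentres in the product, each drawn with a defined configuration. A reaction energy is the difference between the separate, relaxed molecules of the two sides; all energies are electronic energies in the gas phase; only the level of the energy changes: the geometries are those of B3LYP-D3(BJ)/def2-SVP. For this step the calculation gives a reaction energy of -41.3 kcal/mol at M06-2X/def2-TZVP and of -42.7 kcal/mol at ωB97M-V/def2-TZVP: the reaction energy shifts by -1.4 kcal/mol. In this class, with 383 steps counted, the median shift is -1.7 kcal/mol, with eight of ten between -2.2 kcal/mol and -1.2 kcal/mol; this step is among those counted and lies inside that span. For a further step in this class, the class's rule gives its reaction energy at ωB97M-V/def2-TZVP as the one at M06-2X/def2-TZVP less 1.7 kcal/mol, allowing 0.5 kcal/mol, as far as that span reaches from the median; what the margin covers is the shift's spread among the counted steps, not the error of either level. On this step: -41.3 kcal/mol less 1.7 kcal/mol gives -43.0 kcal/mol, against -42.7 kcal/mol at ωB97M-V/def2-TZVP; 0.3 kcal/mol apart, inside the margin.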